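On the ring of `CC(C)[n:4]1[n:5][n:1][c:8](C(F)(F)F)[n:2]1`, an isopropyl group sits on N4 and a trifluoromethyl group on C8, and these are the two substituents. The ring has five atoms, four of them nitrogen, and runs N4, N5, N1, C8, N2 and back to N4. N5, N1 and N2 carry no substituent. Written with labels on the reacting atoms, the step is `CC(C)[n:4]1[n:5][n:1][c:8](C(F)(F)F)[n:2]1>>CC(C)[N-:4][N+:2]#[C:8]C(F)(F)F.[N:5]#[N:1]`.

Reading across the arrow, the ring comes apart into two fragments. N5 and N1, neighbours in the ring, leave as `[N:5]#[N:1]`, a neutral molecule with a triple bond between them. Two ring bonds must go for this, one at each end of that pair: C8-N1 breaks and N4-N5 breaks. Every bond in the products already exists in the ring as drawn, so no link arises between atoms that were apart. The three remaining ring atoms, C8, N2 and N4, stay joined in that sequence and make up the open chain of `CC(C)[N-:4][N+:2]#[C:8]C(F)(F)F`. C8 keeps the trifluoromethyl group, and its neighbours are now N2 and the carbon of that group. N4 keeps the isopropyl group and its link to N2. N2 is the one ring atom that keeps both ring neighbours. In the chain, C8-N2 is drawn as a triple bond. N2 bears a formal positive charge and N4 a formal negative charge, which makes the product a nitrile imine, while the ring as drawn carries no formal charges. One molecule thus gives two, with C8-N1 and N4-N5 broken in the same step. How high is the barrier to this fragmentation?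

Each number in a solvent rests on single points at the gas-phase geometries, in electronic energy at B3LYP-D3(BJ)/def2-SVP, and is set against the gas phase; the barrier is counted from the minimum at the reactant end of the path; up to 0.5 kcal/mol counts as about the same. For the ring opening, the calculation finds a barrier of 45.7 kcal/mol in the gas phase. Acetonitrile raises the barrier by 3.6 kcal/mol in the conductor-like model and raises it by 4.7 kcal/mol in SMD. Toluene raises the barrier by 2.0 kcal/mol in the conductor-like model and raises it by 2.7 kcal/mol in SMD. Of the two solvents in the conductor-like model, acetonitrile gives the higher barrier, by 1.6 kcal/mol. By charge is meant the IAO charge. The labelled atoms are the ring atoms N1, N2, N4, N5 and C8, and at them C8-N1 and N4-N5 break while C8-N2, N5-N1 and N2-N4 change their bond order. At the transition state the labelled atoms bear 0.49 e less charge, signs aside, than at the reactant end of the path. Of every 100 steps computed alike whose labelled atoms bear over 0.10 e less charge, signs aside, at the transition state, acetonitrile in the conductor-like model lowers the barrier in 31, leaves it about the same in 35 and raises it in 34: this step is one of the 34 with the higher barrier; in SMD acetonitrile raises this step's barrier.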